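`O=[C:7]1[CH2:8][C:9](c2ccc(Br)cc2)=[CH:3][CH2:6][O:4]1>>O=[C:7]=[O:4].Brc1ccc([C:9](=[CH2:8])[CH:3]=[CH2:6])cc1`

`O=[C:7]1[CH2:8][CH:9]=[CH:3][CH2:6][O:4]1>>O=[C:7]=[O:4].[CH2:8]=[CH:9][CH:3]=[CH2:6]`

As drawn, from left to right, either reaction is a retro-hetero-Diels-Alder loss of carbon dioxide from a 3,6-dihydro-2-pyranone to a diene.

The same ring skeleton stands in the 4-bromophenyl member and the hydrogen member: a six-membered cyclic ester with one carbon-carbon double bond in the ring. O4 is bonded to the carbonyl carbon C7 and to the methylene carbon C6; C7 is bonded to the methylene carbon C8, C8 to C9, and C3 to C6, while C9 and C3 share the double bond. In both reactions two bonds break: C8-C7 and C6-O4. No bond forms between atoms that are unbonded in the reactant. C8-C9 rises to a double bond, C3-C6 rises to a double bond, O4-C7 rises to a double bond, and C9-C3 drops to a single bond. The one group that differs stands on C9: a 4-bromophenyl group in the 4-bromophenyl member, a hydrogen atom in the hydrogen member. No bond to C9 breaks, and C9 stands next to C8, which loses C7. C7, O4 and the carbonyl oxygen make up the carbon dioxide of both reactions. C8, C9, C3 and C6 make up the diene: butadiene in the hydrogen member, and butadiene bearing the 4-bromophenyl group on C9 in the 4-bromophenyl member.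

Gaps of 1.0 kcal/mol or less are left uncalled; the two barriers have the same kind of zero: the reactant at its lowest located minimum; the geometries come from B3LYP-D3(BJ)/def2-SVP for both levels; the barriers are given in electronic energy, in the gas phase.

The 4-bromophenyl member comes to a barrier of 43.9 kcal/mol at M06-2X/def2-TZVP, the hydrogen member to one of 46.8 kcal/mol; the 4-bromophenyl member's is the lower by 2.9 kcal/mol.

For the 4-bromophenyl member the barrier at ωB97M-V/def2-TZVP is 42.2 kcal/mol, for the hydrogen member it is 45.4 kcal/mol: the 4-bromophenyl member has the lower barrier, by 3.2 kcal/mol.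

Going from M06-2X/def2-TZVP to ωB97M-V/def2-TZVP, the barrier of the 4-bromophenyl member moves by -1.7 kcal/mol, that of the hydrogen member by -1.4 kcal/mol: the gap (the hydrogen member's barrier less the 4-bromophenyl member's) goes from +2.9 kcal/mol to +3.2 kcal/mol and so moves by 0.3 kcal/mol.

With 387 pairs of 306 reactions of this class counted, a gap moves by 0.2 kcal/mol in the median where a barrier moves by 1.5 kcal/mol (sizes alone), and by 0.4 kcal/mol or less in eight pairs of ten; where the gap is called at M06-2X/def2-TZVP, in 255 pairs, the order holds at ωB97M-V/def2-TZVP in 243, turns in none and is too close to call in 12; this pair is among those counted.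

Should a further pair of this class come up, the gap at M06-2X/def2-TZVP stands for the gap at ωB97M-V/def2-TZVP, give or take 0.4 kcal/mol in eight cases of ten; a barrier by itself moves by 1.5 kcal/mol in the median, at least twice as far as a gap (0.2 kcal/mol); the 0.4 kcal/mol comes from the spread of the gaps' moves and says nothing of the error of either level.

With 0.3 kcal/mol, the move of this pair's gap lies within the allowance of 0.4 kcal/mol; the order of the two holds, with the 4-bromophenyl member the lower at M06-2X/def2-TZVP as at ωB97M-V/def2-TZVP.

How often such an estimate holds was counted on some computed cases of the class; for further cases it may hold less often.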